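`FC(F)(F)c1cccc([S@H+:4][SiH2-:9])c1>>FC(F)(F)c1cccc([S:4][SiH3:9])c1`

`CC(C)(C)c1cccc([S@H+:4][SiH2-:9])c1>>CC(C)(C)c1cccc([S:4][SiH3:9])c1`

The pair shown is made of two reactions of a single class: each time, from left to right as drawn, a shift of a hydrogen from sulfur to silicon in the Lewis adduct of a silylene with a single thiol molecule, the second half of the insertion into the S-H bond, computed in the gas phase.

The single change between the two structures: the trifluoromethyl member has a trifluoromethyl group on the aryl ring, and the tert-butyl member has a tert-butyl group at that ring position. Now the left-hand side, which reads alike in both members. S4 has three bonds, to the ring, to H4 and to Si9, and it carries a formal positive charge. Si9 has its bond to S4 and two hydrogens of its own, and it carries a formal negative charge. Now the right-hand side, again alike in both. S4 has two bonds, to the ring and to Si9, and no formal charge. Si9 has three hydrogens, the former H4 among them, and no formal charge either. New on the right: the Si9-H4 bond. Gone from the left: the S4-H4 bond. Position of the changed group, the same on both sides of each member: it sits on neither S4 nor Si9, and on no atom next to them. Its ring carbon is meta to the ring carbon that bears S4. Walking along the bonds from the group, I pass that ring carbon, one ring carbon between, and the ring carbon bearing S4, and only then reach S4, with Si9 one bond beyond.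

Reactants and products keep the structures optimised at B3LYP-D3(BJ)/def2-SVP, at whichever level their energy is computed; only the level changes; the reaction energies stay electronic and in the gas phase; lower means further towards the negative; at 1.0 kcal/mol or less apart, two reaction energies are too close to call; both reaction energies are defined alike: the difference between the reactant and the product, each at its lowest located minimum, with the left-hand side subtracted.

For the reaction energy at B3LYP-D3(BJ)/def2-SVP the calculation returns -47.5 kcal/mol for the trifluoromethyl member and -45.9 kcal/mol for the tert-butyl member; the trifluoromethyl member's reaction energy is the lower of the two, by 1.6 kcal/mol.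

At ωB97M-V/def2-TZVP the trifluoromethyl member shows a reaction energy of -48.9 kcal/mol, the tert-butyl member one of -47.3 kcal/mol; the difference comes to 1.6 kcal/mol, and the lower value belongs to the trifluoromethyl member.

The difference, the tert-butyl member's reaction energy less the trifluoromethyl member's, is what a formal exchange would cost or give: the tert-butyl member's reaction forwards together with the trifluoromethyl member's backwards.

From B3LYP-D3(BJ)/def2-SVP to ωB97M-V/def2-TZVP, -1.4 kcal/mol is the shift of the trifluoromethyl member's reaction energy and -1.4 kcal/mol that of the tert-butyl member's; the difference is +1.6 kcal/mol both times: unchanged to the tenth.

For this class the count runs over 123 pairs, which draw on 117 reactions: a pair's difference changes by a median of 0.4 kcal/mol, against 1.4 kcal/mol for a reaction energy alone, both as sizes; in eight pairs out of ten the change is 0.7 kcal/mol or less; a lower member can be named at B3LYP-D3(BJ)/def2-SVP in 60 pairs: at ωB97M-V/def2-TZVP the same member is lower in 49, the other in none, and the call is too close in 11; this pair was itself counted for the class.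

If a further pair from the class is to be judged, the difference at ωB97M-V/def2-TZVP can be put equal to the one at B3LYP-D3(BJ)/def2-SVP, a rule that is off by 0.7 kcal/mol or less eight times out of ten; the ranking is kept in 49 of 60 ranked pairs; for a single reaction energy the median shift is 1.4 kcal/mol: at least twice a difference's 0.4 kcal/mol; the 0.7 kcal/mol reflects how the differences scatter, not how accurate either level is.

In this pair the difference is the same to the tenth at both settings, within the rule's 0.7 kcal/mol; at B3LYP-D3(BJ)/def2-SVP as at ωB97M-V/def2-TZVP, the lower reaction energy belongs to the trifluoromethyl member.

How often such an estimate holds was counted on some computed cases of the class; for further cases it may hold less often.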